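`COc1ccccc1CC[S@H+:2][SiH2-:3]`

The bonds to be made and broken are Si3-H2, which forms, and S2-H2, which breaks, in the step drawn as `COc1ccccc1CC[S@H+:2][SiH2-:3]>>COc1ccccc1CC[S:2][SiH3:3]`. As drawn, from left to right, this step is a shift of a hydrogen from sulfur to silicon in the Lewis adduct of a silylene with a single thiol molecule, the second half of the insertion into the S-H bond, computed in the gas phase. Three atoms take part, S2, Si3 and H2, and H2 is the one atom that changes its partner. In the reactant, `COc1ccccc1CC[SH+:2][SiH2-:3]`, S2 bears three substituents: H2, Si3 and a chain of two methylene groups. That chain ends on a benzene ring, and the ring carbon next to the point of attachment carries a methoxy group. S2 has a formal positive charge. Si3 has a formal negative charge and bears two hydrogens besides its bond to S2. The product, `COc1ccccc1CC[S:2][SiH3:3]`, has one new bond, Si3-H2: Si3 now bears three hydrogens, the former H2 among them, S2 bears the chain and Si3, and neither atom has a formal charge. The geometries come from B3LYP-D3(BJ)/def2-SVP; the barriers, electronic energies in the gas phase, count from the reactant at its lowest located minimum. 16.9 kcal/mol at B3LYP/def2-SVP, 19.0 kcal/mol at B3LYP-D3(BJ)/def2-SVP: this step's barrier moves by +2.1 kcal/mol between the two. In its class the 141 steps computed alike have a median move of +0.7 kcal/mol; between -0.7 kcal/mol and +2.0 kcal/mol fall eight of ten moves: this step lies over the upper end of that span. The allowance is larger than the size of the class's median move, +0.7 kcal/mol, and carries more weight; for a next step computed alike, put the B3LYP-D3(BJ)/def2-SVP barrier at the B3LYP/def2-SVP barrier plus the class's median, allowance 1.4 kcal/mol: it held in eight of ten or more of these steps. If nothing is added, this step's barrier at B3LYP/def2-SVP is 2.1 kcal/mol off the one at B3LYP-D3(BJ)/def2-SVP; counting the median in, the sum is 17.6 kcal/mol, the distance 1.4 kcal/mol: within the allowance; that allowance is the span's longer side from the median: a step can lie beyond the end nearer the median and within the allowance. This step is one of the 141 steps counted.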